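Note to self, this step as drawn: `FC(F)(F)[C:5]#[N+:1][O-:7].O=C1CC[CH:3]=[C:9]1Br>>O=C1CC[C@H:3]2[O:7][N:1]=[C:5](C(F)(F)F)[C@@:9]12Br`. Two bonds have to be made, C5-C9 and O7-C3, and none has to be broken outright. The rest is bookkeeping of bond order: C5-N1 drops to a double bond and C9-C3 drops to a single bond. O7-N1 is drawn single on both sides, so I leave it alone here.

Left partner: a nitrile oxide, a chain of three atoms. C5 carries the trifluoromethyl group and is triple-bonded to N1, which bears the formal plus charge, and O7 at the other end bears the formal minus charge. Right partner: a ketone ring of five atoms with one carbon-carbon double bond, C9-C3. C9 is joined to the carbonyl carbon and carries the bromine; C3 carries a hydrogen and is joined to a ring methylene.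

Now join the ends. The carbon of the chain goes to the bromine-bearing C9, and the oxygen of the chain goes to C3. C9 ends up with four neighbours: the bromine, the carbonyl carbon, C3 and C5. C3 ends up with O7, C9, the methylene carbon and its hydrogen. In the product N1 is a neutral ring nitrogen, double-bonded to C5 and single-bonded to O7, and the formal charges are gone. The new ring shares C9-C3 with the ketone ring, and C3 and C9 are both stereocentres as drawn.

Each number in a solvent rests on single points at the gas-phase geometries, in electronic energy at B3LYP-D3(BJ)/def2-SVP, and is set against the gas phase; the barrier is counted from the complex of the two partners; up to 0.5 kcal/mol counts as about the same. At the saddle point the reacting atoms, C5, N1, O7, C3 and C9, form a ring of five atoms. The calculation gives a barrier of 17.0 kcal/mol in the gas phase for this step. The bromine stays on C9 on both sides of the arrow, and the carbonyl group is untouched. In acetonitrile the conductor-like model lowers the barrier by 0.9 kcal/mol and SMD lowers it by 0.6 kcal/mol. In toluene the conductor-like model lowers the barrier by 0.5 kcal/mol and SMD raises it by 0.4 kcal/mol: both count as about the same as in the gas phase. In the conductor-like model the barrier comes out about the same in acetonitrile and in toluene: 0.4 kcal/mol apart. The trifluoromethyl group stays on C5 on both sides of the arrow. The charges are IAO charges. The labelled atoms are C5, N1 and O7 of the nitrile oxide and C3 and C9 of the ketone ring; at them C5-C9 and O7-C3 form, C5-N1 drops to a double bond and C9-C3 drops to a single bond. At the transition state the labelled atoms bear 0.23 e less charge, signs aside, than at the reactant end of the path. In every 100 steps computed alike whose labelled atoms bear over 0.10 e less charge, signs aside, at the transition state, acetonitrile in the conductor-like model lowers the barrier in 31, raises it in 33 and leaves it about the same in 36: this step belongs to the 31 with the lower barrier; in SMD acetonitrile lowers this step's barrier.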